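`CC[N+:2](=[CH2:5])[O-:7].c1cc(C[C:3]#[CH:1])co1>>CC[N:2]1[CH2:5][CH:1]=[C:3](Cc2ccoc2)[O:7]1`

`CC[N+:2](=[CH2:5])[O-:7].FC[C:3]#[CH:1]>>CC[N:2]1[CH2:5][CH:1]=[C:3](CF)[O:7]1`

The two reactions drawn here belong to one class: read from left to right, each is a 1,3-dipolar cycloaddition of a nitrone to an alkyne.

What stays the same in both: the nitrone. Its N2 carries an ethyl group, a double bond to the methylene carbon C5 and the oxygen O7, with a formal plus on N2 and a formal minus on O7. The other partner is a terminal alkyne in both cases, with C1 as the end carbon, still holding its hydrogen, and C3 as the inner carbon. Two bonds form, C5-C1 and O7-C3. Nothing breaks outright as drawn. C5-N2 drops to a single bond, and C1-C3, a triple bond in the alkyne, is a double bond in the product. Now the one change. C3 carries a methylene carbon in both alkynes, and that carbon bears the varied group: a furan ring, attached as the 3-furyl group, in the 3-furyl member, a fluorine atom in the fluoro member. The methylene carbon is a neighbour of C3, and the group hangs on that neighbour, two bonds from C3. Each product is a five-membered ring of N2, C5, C1, C3 and O7, with the ethyl group on N2. On C3 the 3-furyl member's product has a furylmethyl substituent, the fluoro member's a fluoromethyl substituent.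

For either member a barrier is the height above the separated molecules; the barriers are given at B3LYP-D3(BJ)/def2-SVP, in the gas phase, all of them; gaps of 1.0 kcal/mol or less are left uncalled; no structure is optimised anew for the other kind of energy: geometries and harmonic frequencies are those of B3LYP-D3(BJ)/def2-SVP; 298.15 K and 1 atm, ideal gas, are the conditions of the free energies; at the saddle point the two molecules move as one: of two molecules' translation and rotation only one molecule's is left, and the free energy counts that loss where the electronic energy does not.

In electronic energy the barrier is 5.8 kcal/mol for the 3-furyl member and 5.3 kcal/mol for the fluoro member; the gap, 0.5 kcal/mol, is too close to call.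

In free energy one finds a barrier of 20.1 kcal/mol for the 3-furyl member and of 18.6 kcal/mol for the fluoro member, a gap of 1.5 kcal/mol with the fluoro member as the lower.

From electronic energy to free energy the 3-furyl member's barrier moves by +14.3 kcal/mol and the fluoro member's by +13.3 kcal/mol; with its sign, as the fluoro member's barrier less the 3-furyl member's, the gap reads -0.5 kcal/mol and then -1.5 kcal/mol: a move of 1.0 kcal/mol.

Over 264 counted pairs, made of 272 reactions of this class, a single barrier moves by a median of 13.4 kcal/mol, the gap of a pair by a median of 0.5 kcal/mol, signs left aside; eight of ten gaps stay within 0.9 kcal/mol; of the 181 pairs whose gap is called in electronic energy, the order in free energy is the same in 162, the reverse in none and too close to call in 19; this pair is one of those counted.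

Should a further pair of this class come up, the gap in free energy is usually found within 0.9 kcal/mol of the gap in electronic energy; a single barrier is another matter: its median move, 13.4 kcal/mol, is at least twice the gap's, 0.5 kcal/mol; the 0.9 kcal/mol comes from the spread of the gaps' moves and says nothing of the error of the harmonic treatment.

Worked on this pair: a move of 1.0 kcal/mol, beyond the allowance of 0.9 kcal/mol; too close to call in electronic energy, the pair's order is called in free energy: the fluoro member has the lower barrier.

How often such an estimate holds was counted on some computed cases of the class; for further cases it may hold less often.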